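The substituents around the reacting atoms can be read directly from the drawing. In the lactone `CO[c:8]1[cH:2][cH:6]c(=O)o[cH:9]1`, C6 is bonded to the carbonyl carbon, while C9 carries the ring oxygen and stands next to C8, which bears the methoxy group. In the alkyne `CS[C:4]#[C:5]C`, C4 bears the methylthio group and C5 the methyl group. The full reaction is `CO[c:8]1[cH:2][cH:6]c(=O)o[cH:9]1.CS[C:4]#[C:5]C>>CO[C:8]1=[CH:2][C@H:6]2C(=O)O[C@@H:9]1[C:5](C)=[C:4]2SC`. As drawn, from left to right, this step is a Diels-Alder reaction of a 2-pyrone with an alkyne. Two bonds form, C6-C4 and C9-C5. In the drawn product, C6 and C9 are joined by three bridges of two atoms each: C2 and C8, the carbonyl carbon and ring oxygen of the lactone, and C4 and C5.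

From the structures alone, the forecaster reasoned that the methylthio group on C4 would donate lone-pair density into the triple bond and make C5 the nucleophilic end of the alkyne. It reasoned that C9 would be the electrophilic end of the ring. The forecaster concluded that C9 and C5 would be the matched pair and that C9-C5 would run ahead of C6-C4. It also expected a single stage and no intermediate because the second bond should follow directly once the first was well advanced. The forecaster pictured the transition state as central. For the barrier, it reasoned that an alkyne would be a poor partner and that the ring would resist losing its conjugation. It expected sulfur donation and polarity matching to lower the barrier somewhat.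

Two conventions apply along the path. Unless something else is named, an energy here is an electronic energy at B3LYP-D3(BJ)/def2-SVP in the gas phase, and a barrier is counted from the complex of the two partners. By bond order is meant the Wiberg bond order in the IAO basis, by charge the IAO charge.

Where does the transition state lie? The transition state comes at 34% of the stretch of the path in which the bonds change. Attention goes to C6-C4 and C9-C5, and at 34% of the stretch of the path in which the bonds change the electronic energy at B3LYP-D3(BJ)/def2-SVP in the gas phase is 24.7 kcal/mol above the complex of the two partners, with C6-C4 at 2.50 Å (bond order 0.22), C9-C5 at 2.12 Å (0.38). The blind forecast that the transition state would be central does not hold: judged by how far the bond changes have come at the transition state, 31% on average (under 40% early, over 60% late), the transition state is early; the per cent of the stretch says where it lies on the way, which is another measure.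

How high is the barrier? The calculation gives a barrier of 27.0 kcal/mol in electronic energy above the complex of the two partners at ωB97M-V/def2-TZVP//B3LYP-D3(BJ)/def2-SVP in the gas phase. For the path itself it comes to a barrier of 24.7 kcal/mol in electronic energy above the complex of the two partners at B3LYP-D3(BJ)/def2-SVP in the gas phase. The blind forecast of 23.0 kcal/mol for the barrier in electronic energy above the complex of the two partners at B3LYP-D3(BJ)/def2-SVP in the gas phase came out 1.7 kcal/mol too low, which counts as a hit.

Do the two new bonds change together or one after the other? The blind forecast that C9-C5 would change before C6-C4 along the path holds: along the path C6-C4 lags behind C9-C5. For the bond between the ring oxygen's neighbour and the methyl-bearing carbon, C9-C5 is half changed at 41% of the stretch of the path in which the bonds change. For the bond at the carbon next to the carbonyl, C6-C4 is half changed at 57% of that stretch. As for the shape of the path, the blind forecast that the path would run in one stage holds: along the path the bonds change in one stage.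

Then, for C6-C4 and C9-C5 once more, at 97% of the stretch of the path in which the bonds change the electronic energy at B3LYP-D3(BJ)/def2-SVP in the gas phase is 19.7 kcal/mol below the complex of the two partners, with C6-C4 at 1.70 Å (bond order 0.88), C9-C5 at 1.56 Å (0.94). At 97% of that stretch the path is not yet at its end: the energy there lies 15.4 kcal/mol above the minimum at the product end of the path. The step shows a reaction energy in electronic energy between the minima at the two ends of the path at B3LYP-D3(BJ)/def2-SVP in the gas phase that comes to -35.1 kcal/mol.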